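Note to self, read this one from the left. At the reactant end of the path every bond stands as drawn on the left of this scheme: `C[C:1](=[S:6])[O:9][c:5]1ccccc1C1OCCO1>>C[C:1]([S:6][c:5]1ccccc1C1OCCO1)=[O:9]`. The step drawn here, read from left to right, is a 1,3 shift of an aryl group from oxygen to sulfur in O-aryl thiono compounds.

Start with the left side. C1 carries a methyl group, a double bond to S6 and a single bond to O9. O9 in turn is bonded to C5, a carbon of a benzene ring, and S6 has no other partner. The ring carbon next to C5 holds a five-membered ring with two oxygen atoms in it. That five-membered ring stands unchanged on the right side, and so does the methyl group on C1.

Now the right side. C5 is bonded to S6, S6 to C1, and C1 has a double bond to O9. Reading the two sides against each other: C5-S6 forms and C5-O9 breaks. O9-C1 rises to a double bond and C1-S6 drops to a single bond. The atoms to keep in view are C1, S6, C5 and O9.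

Open for now: how high the path goes, where the transition state lies, and how the two ends compare in energy.

Conventions, for when I come back to this. Unless something else is named, an energy here is an electronic energy at B3LYP-D3(BJ)/def2-SVP in the gas phase and a barrier is counted from the minimum at the reactant end of the path. Also, by bond order is meant the Wiberg bond order in the IAO basis, by charge the IAO charge. The path has a single stage.

Watch C5 against S6 and O9: the point at 4% of the stretch of the path in which the bonds change has an electronic energy at B3LYP-D3(BJ)/def2-SVP in the gas phase of 15.7 kcal/mol above the minimum at the reactant end of the path, with 2.60 Å for C5-S6 (bond order 0.07), 1.46 Å for C5-O9 (0.90).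

Where does the transition state lie? The transition state comes at 50% of the stretch of the path in which the bonds change.

How far have the bond changes come at the transition state? Judged by how far the bond changes have come at the transition state, 54% on average (under 40% early, over 60% late), the transition state is central; the per cent of the stretch says where it lies on the way, which is another measure.

Which lengths and bond orders does C5 have with S6 and O9 at that spot? The point at 50% of the stretch of the path in which the bonds change has an electronic energy at B3LYP-D3(BJ)/def2-SVP in the gas phase of 39.9 kcal/mol above the minimum at the reactant end of the path, with 2.30 Å for C5-S6 (bond order 0.53), 1.87 Å for C5-O9 (0.43).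

What does the barrier come to? The calculation gives a barrier that comes to 39.9 kcal/mol in electronic energy above the minimum at the reactant end of the path at B3LYP-D3(BJ)/def2-SVP in the gas phase, and next to it a barrier that comes to 42.2 kcal/mol in electronic energy above the minimum at the reactant end of the path at ωB97M-V/def2-TZVP//B3LYP-D3(BJ)/def2-SVP in the gas phase.

Back to C5-S6 and C5-O9, past the transition state: the point at 97% of the stretch of the path in which the bonds change has an electronic energy at B3LYP-D3(BJ)/def2-SVP in the gas phase of 13.9 kcal/mol above the minimum at the reactant end of the path, with 1.99 Å for C5-S6 (bond order 0.94), 2.27 Å for C5-O9 (0.04).

At 97% of that stretch the path is not yet at its end: the energy there lies 25.5 kcal/mol above the minimum at the product end of the path. For the whole step the calculation has a -11.6 kcal/mol reaction energy in electronic energy between the minima at the two ends of the path at B3LYP-D3(BJ)/def2-SVP in the gas phase.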